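`N#Cc1cccc(-[c:3]2[n:4][n:9][cH:10][n:6][n:1]2)c1.CO[C:2]#[CH:8]>>CO[C:2]1=[CH:8][C@H:10]2[N:9]=[N:4][C@:3]1(c1cccc(C#N)c1)[N:1]=[N:6]2`

`Br[c:3]1[n:4][n:9][cH:10][n:6][n:1]1.CO[C:2]#[CH:8]>>CO[C:2]1=[CH:8][C@@H:10]2[N:9]=[N:4][C@@:3]1(Br)[N:1]=[N:6]2`

Taken from left to right as drawn, each of the two reactions is a Diels-Alder reaction of an azine with an alkyne.

The single change between the two reactions is the group on C3: the 3-cyanophenyl member carries a 3-cyanophenyl group there, the bromo member a bromine atom. On the left-hand side of each reaction stand two molecules: an azine, a six-membered ring of four nitrogen atoms and two carbon atoms, and an alkyne with a methoxy group at one end and a hydrogen atom at the other. The azine ring runs C3, N4, N9, C10, N6, N1 and back to C3, and C10 bears a hydrogen atom. The methoxy group stands on C2 and the alkyne's hydrogen atom on C8. On the right-hand side stands one bicyclic molecule. For both reactions, two new bonds appear on the right-hand side: C3-C2 forms and C10-C8 forms. No bond between two atoms is gone. The triple bond C2-C8 is a double bond on the right-hand side. N1-N6 rises to a double bond, and so does N4-N9. Each of C3-N1, C3-N4, N6-C10 and N9-C10 drops to a single bond. C3 and C10 are the two bridgeheads of the product, linked by three bridges: N4-N9, N1-N6 and C2-C8. The changed group sits on C3 on each side, directly on an atom whose bonds change. In the bromo member the bromine atom itself is bonded to C3. In the 3-cyanophenyl member a carbon of the phenyl ring is bonded to C3, and the cyano group stands at the meta position of that ring, away from the atoms whose bonds change.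

Reactants and products keep the structures optimised at B3LYP-D3(BJ)/def2-SVP, where their harmonic frequencies are computed as well; what is compared throughout is the reaction energy at B3LYP-D3(BJ)/def2-SVP in the gas phase; which member has the lower, that is the more negative, reaction energy is said only for differences above 1.0 kcal/mol; both reaction energies are defined alike: the difference between the separate, relaxed molecules of the two sides, with the left-hand side subtracted; in the free energies the temperature is 298.15 K and each molecule is an ideal gas at 1 atm; a product that is one molecule has less free motion than the two reactants had, and only the free energy counts that loss of entropy. The reaction energies in electronic energy are -44.5 kcal/mol (the 3-cyanophenyl member) and -46.9 kcal/mol (the bromo member); the bromo member's reaction energy is the lower of the two, by 2.4 kcal/mol. In free energy the 3-cyanophenyl member shows a reaction energy of -27.6 kcal/mol, the bromo member one of -29.8 kcal/mol: the bromo member is lower in reaction energy by 2.2 kcal/mol. Run the bromo member's reaction forwards and the 3-cyanophenyl member's backwards, on paper: the energy of that exchange is the bromo member's reaction energy less the 3-cyanophenyl member's. The step from electronic energy to free energy changes the reaction energy of the 3-cyanophenyl member by +16.9 kcal/mol and that of the bromo member by +17.1 kcal/mol; that takes the difference from -2.4 kcal/mol to -2.2 kcal/mol: a change of 0.2 kcal/mol. In this class, where 100 pairs of 84 reactions are counted, the median shift of a reaction energy is 16.9 kcal/mol in size, the median change of a difference 1.0 kcal/mol; eight in ten differences change by 1.6 kcal/mol or less; a lower member can be named in electronic energy in 82 pairs: in free energy the same member is lower in 77, the other in none, and the call is too close in 5; this pair is one of the pairs counted for the class. Looking ahead to the next pair of this class, the difference in electronic energy serves as the estimate in free energy, to within 1.6 kcal/mol eight times out of ten; in 77 of the 82 ranked pairs the lower member stays the same; a difference changes by 1.0 kcal/mol in the median, a reaction energy on its own shifts by 16.9 kcal/mol: at least twice as much; the counts compare one setting with the other and give no verdict on the harmonic treatment. Held against that rule, this pair's difference changes by 0.2 kcal/mol, within the rule's 1.6 kcal/mol; the bromo member stays the lower member, in electronic energy and in free energy.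

How often such an estimate holds was counted on some computed cases of the class; for further cases it may hold less often.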